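Where on its path does the saddle point of the step `COC(=O)C[C:4]#[N+:5][S-:9].CO/[CH:2]=[CH:7]/C>>COC(=O)C[C:4]1=[N:5][S:9][C@H:2](OC)[C@H:7]1C` lie, and where does that place the step among the steps of its class?

Two bonds have to be made: C4-C7, from the nitrile carbon of one partner to the methyl-bearing alkene carbon of the other, and S9-C2, from the terminal sulfur to the methoxy-bearing alkene carbon. No bond breaks. Two further bonds change as drawn: C4-N5 drops to a double bond, and C7-C2 drops to a single bond. As drawn, from left to right, this step is a 1,3-dipolar cycloaddition of a nitrile sulfide to an alkene.

The nitrile sulfide is `COC(=O)C[C:4]#[N+:5][S-:9]`. Its reacting chain runs C4, N5, S9: C4 is joined to N5 by a triple bond, N5 carries the formal positive charge, S9 carries the formal negative charge, and S9 is bonded to N5 alone. C4 bears a methylene group, and that methylene group bears a methyl ester. The carbonyl carbon of the ester is thus separated from C4 by the methylene carbon, and the ester has no bond to any reacting atom.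

The alkene is `C/[CH:7]=[CH:2]/OC`. Its double bond lies between C2 and C7, and its two substituents stand trans across that bond as drawn. C2 bears a methoxy group, attached through oxygen, and one hydrogen. C7 bears a methyl group and one hydrogen.

The product `COC(=O)C[C:4]1=[N:5][S:9][C@H:2](OC)[C@H:7]1C` holds a five-membered ring. Going round it from the former nitrile carbon, C4 is double-bonded to N5, N5 is singly bonded to S9, S9 to C2, C2 to C7, and C7 back to C4. No formal charge remains on N5 or S9. C4 still bears the methylene group with its ester. C2 holds the methoxy group and stands next to S9, while C7 holds the methyl group and stands next to C4. C2 and C7 are both stereocentres as drawn, each with one hydrogen. The ester, the methoxy group and the methyl group pass through the step unchanged as drawn.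

How far a bond has come means the share that it has made of its change in Wiberg bond order between the path's two ends; energies are electronic, at B3LYP-D3(BJ)/def2-SVP, in the gas phase, counted from the complex of the two partners. This step's barrier is 12.8 kcal/mol and its reaction energy -34.2 kcal/mol. The saddle point has C4-C7 at 2.21 Å (bond order 0.28) and S9-C2 at 3.05 Å (bond order 0.16). There the two forming bonds have come 23% of their way on the mean; in its class, 410 steps computed alike, the median is 27% and eight of ten lie between 22% and 32%: this step lies at the lower edge of that span, within a point of its end. Cut in two at their median reaction energy, -33.6 kcal/mol, these steps part so: the more downhill half has its saddle points at a median of 26%, the other half at 29%: in this class the bonds have come less far at the saddle points of the more downhill steps; this step is of the more downhill half. The 87 classes computed alike, cut in three by their median reaction energies: in the most downhill third (-107.9 kcal/mol to -31.5 kcal/mol) the classes' saddle points lie at a median of 27%, in the middle third at 39%, in the third at the uphill end (-9.5 kcal/mol to +39.7 kcal/mol) at 51%; this step's class, at -33.6 kcal/mol, is of the first third; for related steps textbooks know this direction, the more downhill the earlier the saddle point, as the Hammond postulate. A next step of this step's class has 5 points to allow for around the class's median: eight of ten or more of its steps keep within that; less far the more downhill that next step is. B3LYP-D3(BJ)/def2-SVP puts this step's reaction energy too high: on the same geometries ωB97M-V/def2-TZVP gives -44.0 kcal/mol. At ωB97M-V/def2-TZVP the median reaction energy for this step's class would be about -44 kcal/mol in place of -33.6 kcal/mol.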